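`C[Si:1](C)(C)[O:3]/[CH:4]=[CH:9]\[CH:5]=[N:8]\C(F)F`

At one reacting end of this molecule, the silicon atom Si1 bears three methyl groups and is bonded to O3; at the other, the nitrogen atom N8 bears a difluoromethyl group. The reaction as drawn is `C[Si:1](C)(C)[O:3]/[CH:4]=[CH:9]\[CH:5]=[N:8]\C(F)F>>C[Si:1](C)(C)[N:8](C(F)F)/[CH:5]=[CH:9]\[CH:4]=[O:3]`. As drawn, from left to right, this step is a 1,5-shift of a silyl group from oxygen to nitrogen.

The reactant is an open chain of five atoms, O3, C4, C9, C5 and N8, with oxygen at one end and nitrogen at the other. O3 is singly bonded to C4, C4 is doubly bonded to C9, C9 is singly bonded to C5, and C5 is doubly bonded to N8. Each of the three carbons in the chain bears one hydrogen. The trimethylsilyl group is the one substituent on O3, and the difluoromethyl group is the one substituent on N8, with its two fluorines on the carbon attached to that nitrogen. The molecule holds no ring, and no atom carries a formal charge in either structure as drawn.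

The N8-Si1 bond forms and the O3-Si1 bond breaks. Along the chain, the drawn bonds alternate the other way: C5-C9 rises to a double bond and C4-O3 rises to a double bond, while N8-C5 drops to a single bond and C9-C4 drops to a single bond. The two drawn structures show the end points alone and give no sequence among these changes. What is new in the product is a nitrogen bearing the trimethylsilyl group beside its difluoromethyl group, and an aldehyde at C4 with O3 as its carbonyl oxygen.

Counted from the reactant at its lowest located minimum; in this class one molecule passes through the saddle point; all at B3LYP-D3(BJ)/def2-SVP in the gas phase, the geometries and harmonic frequencies too. Zero-point energy is what a molecule's vibrations keep at absolute zero; a barrier takes in its change from starting point to saddle point. The barrier goes from 12.7 kcal/mol in electronic energy to 13.2 kcal/mol with zero-point energy: by +0.5 kcal/mol. Over 46 counted reactions of the class: a median of +0.5 kcal/mol, +0.3 kcal/mol to +0.9 kcal/mol for four in five. A margin of 0.4 kcal/mol around the electronic barrier plus 0.5 kcal/mol took in at least four in five of these reactions: keep it for a further reaction. Here: 13.2 kcal/mol by the sum, 13.2 kcal/mol by the calculation: 0.0 kcal/mol apart, inside the margin.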